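Groups at the reacting atoms, straight off the drawing, for my own later use: `C[B:4](C)[CH2:9]/[CH:2]=[CH:6]/c1cccc(Cl)c1>>C[B:4](C)[C@H:6](c1cccc(Cl)c1)[CH:2]=[CH2:9]`. The step drawn here, read from left to right, is a 1,3-borotropic shift of an allylboron compound.

The reactant is a neutral molecule with three-coordinate boron. B4 carries two methyl groups and the methylene carbon C9, and those three carbons are the only atoms bonded to it. C9 has two hydrogens and is joined to C2. C2 has one hydrogen and is doubly bonded to C6, and that double bond is drawn trans. C6 has one hydrogen and an aryl group: a six-membered benzene ring with a chlorine meta to the ring carbon attached to C6. So the reacting chain runs B4, C9, C2, C6, with boron at one end and the aryl group on the other.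

Four bonds change, all within that chain. B4-C9 breaks. B4-C6 forms. C9-C2 rises to a double bond. C2-C6 drops to a single bond. The two methyl groups on B4, the benzene ring and its chlorine stand outside that list, and every hydrogen stays on the carbon that carries it in the reactant. Reactant and product are isomers.

New in the product: C6 now bears B4, C2, the aryl group and its hydrogen, four different groups, and the drawing gives that carbon a defined configuration. C9 is now a methylene end, doubly bonded to C2, in a vinyl group on C6.

Both barriers are electronic energies in the gas phase, counted from the reactant at its lowest located minimum, on geometries from B3LYP-D3(BJ)/def2-SVP. From B3LYP/def2-SVP to B3LYP-D3(BJ)/def2-SVP this step's barrier goes from 19.1 kcal/mol to 16.2 kcal/mol: by -2.9 kcal/mol. Its class, 87 steps computed alike, has a median of -2.5 kcal/mol for that change, with eight of ten from -3.1 kcal/mol to -1.6 kcal/mol: this step lies inside that span. In eight of ten or more of these steps the class's median, added to the barrier at B3LYP/def2-SVP, gave the barrier at B3LYP-D3(BJ)/def2-SVP to within 0.9 kcal/mol: on a next step of the class computed alike allow for that much. On this step itself 19.1 kcal/mol with the median added gives 16.6 kcal/mol, 0.4 kcal/mol from the 16.2 kcal/mol at B3LYP-D3(BJ)/def2-SVP: within that allowance; taken as it is, the barrier at B3LYP/def2-SVP misses that at B3LYP-D3(BJ)/def2-SVP by 2.9 kcal/mol; this step is itself among the 87 steps counted.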